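`CC(C)Oc1cccc[c:6]1[O:3][C:7](C)=[S:8]>>CC(C)Oc1cccc[c:6]1[S:8][C:7](C)=[O:3]`

`C[C:7](=[S:8])[O:3][c:6]1ccccc1Oc1ccccc1>>C[C:7]([S:8][c:6]1ccccc1Oc1ccccc1)=[O:3]`

Read from left to right, both reactions drawn here are of one class: each is a 1,3 shift of an aryl group from oxygen to sulfur in O-aryl thiono compounds.

The two structures differ at one place: the isopropoxy member bears an isopropoxy group on its benzene ring, and the phenoxy member bears a phenoxy group at that position. Each reactant is an aryl ester of thioacetic acid, joined through oxygen. In both, the ring carbon C6 is bonded to O3, and O3 is bonded to C7. C7 bears a methyl group and is double-bonded to S8. The same bond changes occur in both reactions. C6-S8 forms and C6-O3 breaks. O3-C7 rises to a double bond, and C7-S8 drops to a single bond. The changed group stands on the ring carbon next to C6 and is attached there through its own oxygen atom. That ring carbon neither gains nor loses a bond as drawn. Beyond the group's oxygen atom, the isopropoxy member has a carbon bearing two methyl groups, and the phenoxy member has a second benzene ring. Each product is an aryl ester of thioacetic acid, joined through sulfur. C7 bears the methyl group, a double bond to O3 and a single bond to S8, and S8 is bonded to C6. The isopropoxy or phenoxy group remains on the neighbouring ring carbon.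

The level and the medium stay the same throughout: B3LYP-D3(BJ)/def2-SVP, in the gas phase; gaps of 1.0 kcal/mol or less are left uncalled; either member's barrier starts from the reactant at its lowest located minimum; both kinds of energy rest on the geometries computed at B3LYP-D3(BJ)/def2-SVP, and the harmonic frequencies are computed there too; the free energies are for 298.15 K, each molecule taken as an ideal gas at 1 atm. The isopropoxy member's barrier stands at 43.6 kcal/mol and the phenoxy member's at 41.9 kcal/mol in electronic energy; between the two lies a gap of 1.7 kcal/mol, the phenoxy member being the lower. The barriers in free energy are 41.1 kcal/mol for the isopropoxy member and 40.4 kcal/mol for the phenoxy member; at 0.7 kcal/mol apart the two are too close to call. From electronic energy to free energy the isopropoxy member's barrier moves by -2.5 kcal/mol and the phenoxy member's by -1.5 kcal/mol; with its sign, as the phenoxy member's barrier less the isopropoxy member's, the gap reads -1.7 kcal/mol and then -0.7 kcal/mol: a move of 1.0 kcal/mol. With 160 pairs of 145 reactions of this class counted, 1.4 kcal/mol is the median size of a barrier's move and 0.3 kcal/mol that of a gap's; eight of ten gaps move by 0.5 kcal/mol or less; of the 41 pairs whose gap is called in electronic energy, the order in free energy is the same in 29, the reverse in none and too close to call in 12; the class's count takes in this pair too. Turning to a further pair of the class, the estimate of the gap in free energy is the gap in electronic energy, to within 0.5 kcal/mol in eight cases of ten; a single barrier is another matter: its median move, 1.4 kcal/mol, is at least twice the gap's, 0.3 kcal/mol; these numbers leave aside how near the harmonic treatment comes to the truth. Worked on this pair: a move of 1.0 kcal/mol, beyond the allowance of 0.5 kcal/mol; the phenoxy member has the lower barrier in electronic energy; in free energy the two are too close to call.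

How often such an estimate holds was counted on some computed cases of the class; for further cases it may hold less often.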